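`CO[c:2]1[cH:7][cH:10][cH:1]c(=O)[o:4]1.CC(=O)[C:9]#[CH:6]`

Notes for later, pyrone plus alkyne, structures before anything else. On the pyrone ring, C2 carries the methoxy group and is bonded to the ring oxygen O4 and to C7. C1 is a ring carbon with one hydrogen, and it stands right next to the ring carbonyl carbon. Between C1 and C2 on the other side lie C10 and C7, each with one hydrogen. On the alkyne, C9 carries the acetyl group and C6 is the terminal carbon with its hydrogen.

The reaction as drawn: `CO[c:2]1[cH:7][cH:10][cH:1]c(=O)[o:4]1.CC(=O)[C:9]#[CH:6]>>CO[C@:2]12[CH:7]=[CH:10][C@H:1](C(=O)[O:4]1)[C:9](C(C)=O)=[CH:6]2`. As drawn, from left to right, this step is a Diels-Alder reaction of a 2-pyrone with an alkyne.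

Two bonds form, C1-C9 and C2-C6. In the drawn product, three bridges of two atoms each join C1 and C2: C10 and C7, C9 and C6, and the carbonyl carbon with O4. C10-C7 is drawn double there, with C1-C10 and C7-C2 drawn single. C9-C6 is drawn triple in the alkyne and double in the product, with the acetyl group still on C9 and the methoxy group still on C2.

Conventions for the rest of these notes: the level is B3LYP-D3(BJ)/def2-SVP in the gas phase and the energies are given in electronic energy, unless something else is named; a barrier is counted from the complex of the two partners. Bond orders are Wiberg bond orders in the IAO basis.

Now the open questions, one at a time. Where on the path does the transition state lie? The transition state lies at 39% of the stretch of the path in which the bonds change. How far have the two forming bonds come at the transition state? The two forming bonds have made 35% of their change in bond order at the transition state, on average: by that measure (under 40% early, over 60% late) it is early; where it lies on the way, in per cent of the stretch, is another measure. And how high is the climb to it? The calculation has a barrier of 24.0 kcal/mol in electronic energy above the complex of the two partners at B3LYP-D3(BJ)/def2-SVP in the gas phase. The same saddle point carries a barrier of 25.7 kcal/mol in electronic energy above the complex of the two partners at ωB97M-V/def2-TZVP//B3LYP-D3(BJ)/def2-SVP in the gas phase. The path runs in one stage.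

Now walk on along the path, and the atoms to watch are C1 and C9 on one side, C2 and C6 on the other. 49% into the stretch of the path in which the bonds change, the electronic energy at B3LYP-D3(BJ)/def2-SVP in the gas phase stands at 21.9 kcal/mol above the complex of the two partners; C1-C9 is 2.19 Å long (bond order 0.43), C2-C6 is 1.96 Å long (0.56).

Keep looking at the same four atoms, with C1 and C2 as the two bridgehead carbons of the drawn product. 96% into that stretch the energy stands at -13.3 kcal/mol; C1-C9 is 1.62 Å long (bond order 0.89), C2-C6 is 1.59 Å long (0.92).

From the point at 96% of that stretch the energy has 13.9 kcal/mol yet to fall to the minimum at the product end of the path. The calculation gives a reaction energy of -27.2 kcal/mol in electronic energy between the minima at the two ends of the path at B3LYP-D3(BJ)/def2-SVP in the gas phase.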